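Which bonds have to change in this step, `COC(=O)c1ccc([C:4](=O)[O:1]/[CH:5]=[N:3]/C)cc1>>COC(=O)c1ccc([C:4](=O)[N:3](C)[CH:5]=[O:1])cc1`, and what sits at the reacting atoms on each side?

N3-C4 is the new bond, and O1-C4 is lost. The step drawn here, read from left to right, is a Mumm rearrangement.

Start on the left. The reactant is built on a benzene ring with two groups para to each other. One is a methyl ester group, which carries none of the labelled atoms. The other begins at the carbonyl carbon C4, which has a double bond to an oxygen without a label and a single bond to O1. O1 is joined by a single bond to C5. C5 bears one hydrogen and a double bond to N3, and N3 bears a methyl group. Read outward from the ring, the labelled atoms make an open chain: C4, O1, C5, N3. O1 links two carbons, C4 and C5, and each of these carries a double bond to a further atom.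

Now the right side. The product has C4 bonded directly to N3, and N3 carries three carbons: C4, C5 and its methyl group. It bears no hydrogen. C5-O1 rises to a double bond, and C5-N3 drops to a single bond. C5, with its one hydrogen, is a formyl carbon, and O1 is its carbonyl oxygen. The product is an imide, in which N3 links the carbonyl carbon C4 and the formyl carbon C5.

Both levels are run on one set of geometries, from B3LYP-D3(BJ)/def2-SVP; the energies are electronic, in the gas phase; each reaction energy is taken between the reactant and the product, each at its lowest located minimum. The reaction energy of this step is -16.9 kcal/mol at B3LYP/def2-SVP, -19.5 kcal/mol at B3LYP-D3(BJ)/def2-SVP: a shift of -2.6 kcal/mol. Within the class, over 147 counted steps, the same change of level shifts the reaction energy by -2.5 kcal/mol in the median, by -3.3 kcal/mol to -1.1 kcal/mol in eight of ten; this step is among those counted and lies inside that span. With a further step of this class in hand, the class's rule gives that step's reaction energy at B3LYP-D3(BJ)/def2-SVP as the one at B3LYP/def2-SVP less 2.5 kcal/mol, with a margin of 1.4 kcal/mol, that span's farthest reach from its median; the margin is on the shift between the two levels alone, not on how accurate either level is. Worked on this step, -16.9 kcal/mol less 2.5 kcal/mol makes -19.4 kcal/mol, where B3LYP-D3(BJ)/def2-SVP gives -19.5 kcal/mol, 0.1 kcal/mol away, inside the margin.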